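All the forecaster could see were the drawn molecules, the bonds that change, the level and the medium; not one number from the calculation reached it. The reaction as drawn is `C[C:1](=[O:4])[CH:9]=[C:8]=[O:3].C[C:10](c1ccccc1F)=[O:2]>>C[C:1]1=[CH:9][C:8](=[O:3])[O:2][C@:10](C)(c2ccccc2F)[O:4]1`. As drawn, from left to right, this step is a [4+2] cycloaddition of an alpha-oxoketene with a carbonyl compound to a 1,3-dioxin-4-one. Partner A is `C[C:1](=[O:4])[CH:9]=[C:8]=[O:3]`, which bears C1, O3, O4, C8 and C9, and partner B is `C[C:10](=[O:2])c1ccccc1F`, which bears O2 and C10.

Reading the drawing the way you would at the bench, partner A has C1 carrying a methyl group and a double bond to O4. C9 links C1 to C8, and C8 is the middle carbon of the ketene, double-bonded to both C9 and O3. Partner B has C10 double-bonded to O2, with a methyl group and an ortho-fluorophenyl ring on C10. Two bonds must form, O4-C10 and C8-O2. The product as drawn holds a six-membered ring. Along the way C1-C9 rises to a double bond, while O4-C1 drops to a single bond, as do C9-C8 and C10-O2.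

The forecaster reasoned that the ketene carbon C8 should be very electrophilic, with the acetyl group next door sharpening it further. The lone pair of O2 should therefore add to C8 readily, and that bond should be short at the saddle point. The forecaster expected O4-C10 to stay long, since C10 carries a methyl group and a twisted aryl ring and should be a poor target for O4. For the height of the barrier, the forecaster reasoned that the reactive ketene should help and that a ketone should do worse than an aldehyde. It assumed that the gas phase would give no polar help. With one bond largely made and the other still distant, the forecaster judged that the transition state should be central overall.

Now to the calculation, which finds a saddle point between the two sides, with a single imaginary frequency of 170i cm-1. Take the bond to the ketene carbon: the optimised structure has C8-O2 measuring 1.87 Å at the transition state. The forecast of 1.80 Å for C8-O2 came out 0.07 Å too short, which counts as a hit. On the other side of the ring, the same structure has O4-C10 measuring 2.25 Å. The forecast of 2.30 Å for O4-C10 came out 0.05 Å too long, which counts as a hit. The finished ring has C8-O2 measuring 1.38 Å at the product end of the path and O4-C10 measuring 1.44 Å. As for the motion across the saddle point, of the stretching of the two forming bonds in the imaginary mode, C8-O2 makes up 65%.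

Next come the bond orders, and the bond orders are of Wiberg's kind, in the IAO basis and the charges are IAO charges, at B3LYP-D3(BJ)/def2-SVP. The bond order of O4-C10 at the transition state, 0.14, is smaller than that of C8-O2, 0.36. Among the bonds of the old skeleton in partner A, the structure has C1-C9 with a bond order of 1.21 at the transition state, O4-C1 with a bond order of 1.62 and C9-C8 with a bond order of 1.42. Beside these stand C8-O3 with a bond order of 1.97 and, in partner B, C10-O2 with a bond order of 1.55.

How far along the path does this structure stand? O4-C10 has covered 15% of the way to its product bond order, and C8-O2 has covered 36% of the way to its product bond order. On average the two forming bonds stand at 26% of their change in bond order, and the structure has a synchronicity of 0.60 at the transition state. The blind forecast that the transition state would be central does not hold: the transition state is early.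

A look at the atoms that join comes next. The ketone oxygen has a charge of -0.43 e on O2 at the reactant end of the path and a charge of -0.38 e on O2 at the transition state. Its new neighbour, the ketene carbon, has a charge of 0.51 e on C8 at the reactant end of the path and a charge of 0.48 e on C8 at the transition state. The ketone carbon has a charge of 0.39 e on C10 at the reactant end of the path and a charge of 0.42 e on C10 at the transition state.

That leaves the energy of the step. The level is ωB97M-V/def2-TZVP//B3LYP-D3(BJ)/def2-SVP in the gas phase and the energies are given in electronic energy, unless something else is named; a barrier is counted from the separated molecules. Getting the ketene partner into shape costs 17.4 kcal/mol of electronic energy to distort partner A into its transition-state shape at B3LYP-D3(BJ)/def2-SVP in the gas phase. The ketone partner asks for 3.4 kcal/mol of electronic energy to distort partner B into its transition-state shape at B3LYP-D3(BJ)/def2-SVP in the gas phase. Once in those shapes, the two meet with an electronic interaction energy of -22.1 kcal/mol between the two distorted partners at the transition state at B3LYP-D3(BJ)/def2-SVP in the gas phase. Over the whole step, the calculation arrives at a -28.4 kcal/mol reaction energy in electronic energy between the separate, relaxed molecules of the two sides at ωB97M-V/def2-TZVP//B3LYP-D3(BJ)/def2-SVP in the gas phase. The climb on the way there is a barrier in electronic energy above the separated molecules at ωB97M-V/def2-TZVP//B3LYP-D3(BJ)/def2-SVP in the gas phase that comes to 4.6 kcal/mol. The blind forecast of 14.0 kcal/mol for the barrier in electronic energy above the separated molecules at ωB97M-V/def2-TZVP//B3LYP-D3(BJ)/def2-SVP in the gas phase came out 9.4 kcal/mol too high.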